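The bonds to deal with in `c1ccc([C:3](=[S:6])[O:2][c:8]2ccccc2)cc1>>c1ccc([C:3]([S:6][c:8]2ccccc2)=[O:2])cc1`: C8-S6 forms and C8-O2 breaks. The step drawn here, read from left to right, is a 1,3 shift of an aryl group from oxygen to sulfur in O-aryl thiono compounds. Reading the drawing, C8 is the ring carbon of the phenyl group on O2, and C3 carries S6, O2 and the second phenyl group. On the left S6 is the double-bonded partner of C3, and on the right O2 is, so O2-C3 rises to a double bond and C3-S6 drops to a single bond. O2 and S6 both sit on C3, so the phenyl group on C8 moves between two neighbours of one carbon. The phenyl group on C3 stays put on both sides of the arrow.

Still open: how long are the two reacting bonds at the saddle point, how far has each come, and where does that point lie between the two ends? Which of O2 and S6 takes up electrons on the way there? How high is the barrier, and where does the step end?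

Bond orders are Wiberg bond orders in the IAO basis and charges are IAO charges, at B3LYP-D3(BJ)/def2-SVP. The bond to be broken starts out with C8-O2 at 1.39 Å at the reactant end of the path. The optimised saddle point has 2.29 Å for C8-S6 and 1.87 Å for C8-O2 at the transition state, and the new bond ends up with C8-S6 at 1.78 Å at the product end of the path. In bond order the same structure has C8-S6 with a bond order of 0.54 at the transition state and C8-O2 with a bond order of 0.43. Around C3 the picture is O2-C3 with a bond order of 1.45 and C3-S6 with a bond order of 1.35. How far has each reacting bond come? C8-S6 has made 52% of its change in bond order, and C8-O2 has made 55% of its change in bond order. C8-O2 and C8-S6 are about equally far along at the transition state, with a synchronicity of 0.98 at the transition state. The two forming and breaking bonds have made 54% of their change in bond order on average at the transition state. This is a central transition state, and along the path the bonds change in one stage.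

Now the electrons. O2 carries -0.28 e on O2 at the reactant end of the path and then -0.37 e on O2 at the transition state. S6 carries -0.15 e on S6 at the reactant end of the path and then -0.04 e on S6 at the transition state. The migrating carbon has 0.20 e on C8 at the reactant end of the path and then 0.16 e on C8 at the transition state.

Next, the energy. Here the level is PBE0-D3(BJ)/def2-TZVP//B3LYP-D3(BJ)/def2-SVP in the gas phase, energies are told in electronic energy and a barrier is measured from the minimum at the reactant end of the path, save where something else is named. The climb to the saddle point comes out as a 40.4 kcal/mol barrier above the minimum at the reactant end of the path, in electronic energy at PBE0-D3(BJ)/def2-TZVP//B3LYP-D3(BJ)/def2-SVP in the gas phase. For the end of the step, the calculation gives a reaction energy of -11.9 kcal/mol between the minima at the two ends of the path, in electronic energy at PBE0-D3(BJ)/def2-TZVP//B3LYP-D3(BJ)/def2-SVP in the gas phase.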